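Question: in `O=[S@@:8]1[O:4][CH2:9][CH:5]=[CH:7][C@@H:1]1c1ccoc1>>O=[S:8]=[O:4].c1cc(/[CH:1]=[CH:7]/[CH:5]=[CH2:9])co1`, how far along its path does the saddle point lie, and where does that stand among the steps of its class?

Two bonds have to break, C1-S8 and C9-O4, and no bond has to form between atoms that are unconnected in the reactant. Among the bonds that stay in place, C1-C7 rises to a double bond, C5-C9 rises to a double bond, O4-S8 rises to a double bond, and C7-C5 drops to a single bond.

The reactant `O=[S@@:8]1[O:4][CH2:9][CH:5]=[CH:7][C@@H:1]1c1ccoc1` is a six-membered ring made up of S8, O4, C9, C5, C7 and C1. Inside the ring, S8 is bonded to O4 and to C1, and outside the ring it carries a second oxygen by a double bond. O4 is joined to the methylene carbon C9, C9 is joined to C5, C5 is joined to C7 by the carbon-carbon double bond of the ring, and C7 is joined to C1, which closes the ring at S8. The products are sulfur dioxide `O=[S:8]=[O:4]`, in which S8 holds O4 and the second oxygen, and the diene `[CH2:9]=[CH:5]/[CH:7]=[CH:1]/c1ccoc1`, an open chain running C1, C7, C5, C9.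

As drawn, from left to right, this step is a retro-hetero-Diels-Alder loss of sulfur dioxide from a sultine to a diene.

At the reacting atoms, the one group besides hydrogen on the carbon chain sits on C1: a furan ring, joined through its carbon beta to the furan oxygen. C1 also bears one hydrogen, and it stands between that furan ring, S8 and C7. C7 and C5 bear one hydrogen each, and C9 bears two hydrogens and has O4 as its neighbour in the ring. The furan ring keeps its drawn bonds on both sides of the reaction. In the drawing, C1 and S8 both have a defined configuration in the reactant, and the diene is drawn trans at C1-C7, with the furan ring at one end of the chain and a bare methylene end at C9. At the saddle point the reacting atoms form a ring of six atoms, and its shape is endo.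

Energies are electronic, at B3LYP-D3(BJ)/def2-SVP in the gas phase, counted from the minimum at the reactant end of the path; how far a bond has come means the share made of its change in Wiberg bond order between the path's two ends. The barrier comes to 18.7 kcal/mol, the reaction energy to +5.8 kcal/mol. The saddle point in numbers: C1-S8 2.37 Å (bond order 0.35) and C9-O4 1.89 Å (bond order 0.46). At the saddle point the two breaking bonds have come 55% of their way on the mean; its class, 276 steps computed alike, has a median of 55%, with eight of ten from 53% to 57%: this step lies inside that span. Of these steps the half with a reaction energy of +7.3 kcal/mol or under has its saddle points at a median of 54%, the other half at 56%: in this class the bonds have come less far at the saddle points of the less uphill steps; this step is of the less uphill half. Over 167 classes computed alike the classes' saddle points lie at a median of 26% in the most downhill third of the classes, by their median reaction energies (-107.9 kcal/mol to -35.0 kcal/mol), of 39% in the middle third and of 51% in the third at the uphill end (-7.8 kcal/mol to +38.4 kcal/mol); this step's class, at +7.3 kcal/mol, stands in the last third; for related steps textbooks know this direction, the more downhill the earlier the saddle point, as the Hammond postulate. Eight of ten or more of the steps of this step's class keep within 2 points of its median; allow for as much on a next step of the class; less far the less uphill that next step is.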